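We start at the reactant end of the path, before any bond has started to change, and the step as drawn is `COC(=O)c1ccc([C@H:4]2[CH2:5][C:9](OC)=[N:8]2)cc1>>COC(=O)c1ccc(/[CH:4]=[N:8]\[C:9](OC)=[CH2:5])cc1`. The step drawn here, read from left to right, is a four-electron ring opening of a 1-azetine. On the left stands a small ring joined through a benzene ring to a methyl ester. The small ring has four members: three carbons and one nitrogen. Going round it, C4 is joined to C5, C5 to C9, C9 to N8, and N8 back to C4. Three of these ring bonds are drawn single, and C9-N8 is the one double bond. C4 is the stereocentre of the molecule, and it carries one hydrogen and the benzene ring. C5 is a plain methylene between C4 and C9, with two hydrogens. C9 has no hydrogen, and its substituent is a methoxy group, attached through oxygen. N8 carries nothing beyond its two ring bonds. The ester group stands para to C4 on the benzene ring, and so it is attached to none of the four ring atoms.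

Now read across to the right-hand side. C5-C4 breaks, and this is the one bond that goes altogether. No new bond appears between atoms that were apart in the reactant. C5-C9 rises to a double bond. N8-C4 rises to a double bond. C9-N8 drops to a single bond. The ring is gone, and in its place stands an open chain of four atoms, running C5, C9, N8, C4, with a double bond at each end and a single bond in the middle. C5 is now a terminal methylene and still has both hydrogens. C9 still bears its methoxy group. C4 still bears its hydrogen and the benzene ring, and as a doubly bonded carbon it is a stereocentre no longer. The ester group at the para position comes through as drawn on the left.

Energies are electronic, at B3LYP-D3(BJ)/def2-SVP in the gas phase, counted from the minimum at the reactant end of the path; how far a bond has come means the share made of its change in Wiberg bond order between the path's two ends. The step has a barrier of 36.2 kcal/mol and a reaction energy of +5.3 kcal/mol. The saddle point in numbers: C5-C4 2.22 Å (bond order 0.49). At the saddle point the breaking bond has come 52% of its way; its class, 284 steps computed alike, has a median of 46%, with eight of ten from 44% to 50%: this step lies over the upper end of that span. These steps split at their median reaction energy, -6.2 kcal/mol: the more downhill half has its saddle points at a median of 45%, the other half at 47%: in this class the bonds have come less far at the saddle points of the more downhill steps; this step is of the less downhill half. Three classes, computed alike and ordered by their median reaction energies, each with that median and, behind it, the median of how far the bonds have come at its saddle points: 205 steps of the kind a 1,3-dipolar cycloaddition of a nitrile sulfide to an alkyne: -75.4 kcal/mol, 18%; 209 steps of the kind a four-electron ring opening of a 2H-oxete: -27.6 kcal/mol, 48%; this step's own class, 284 steps: -6.2 kcal/mol, 46%. On a next step of this step's class allow for 4 points to either side of the class's median: eight of ten or more of its steps lie within that; less far the more downhill that next step is.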